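Which bonds have to be made and broken in `C[N+:3](=[CH2:6])[CH-:9]/[CH:2]=[C:8](/c1cccc(F)c1)[CH3:1]>>C[N:3]([CH3:6])/[CH:9]=[CH:2]\[C:8](c1cccc(F)c1)=[CH2:1]`?

The step drawn here, read from left to right, is a [1,6] shift of hydrogen from a methyl group, cis to the dipole on the far carbon of the vinyl group, to the methylene end of a vinyl azomethine ylide, giving an N-methyl-1-aminodiene. H1-C6 forms and H1-C1 breaks.

What does the reactant hold at the reacting atoms? C1 is a methyl carbon with three hydrogens, H1 among them, and it is bonded to C8. C8 also bears a phenyl ring with fluorine at a meta position and is drawn with a double bond to C2. C2 and C9 each bear one hydrogen and are joined by a single bond. C9 carries the formal negative charge and is bonded to N3. N3 carries the formal positive charge, bears a methyl group and is drawn with a double bond to C6, a methylene carbon with two hydrogens.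

What is new in the product? C6 bears the former H1 and is a second methyl group on N3, where N3-C6 drops to a single bond. Both formal charges are gone. C1-C8 rises to a double bond, and C1 bears two hydrogens. C2-C9 rises to a double bond, and C8-C2 drops to a single bond.

Harmonic frequencies, geometries and energies all come from B3LYP-D3(BJ)/def2-SVP, gas phase; both barriers are heights above the reactant at its lowest located minimum; throughout this class one molecule passes through the saddle point. Vibrations keep half a quantum each even at absolute zero: the zero-point energy; its change on the way to the saddle point goes into the barrier. With zero-point energy the barrier of this step reads 4.8 kcal/mol, in electronic energy 6.5 kcal/mol: they differ by the correction, -1.7 kcal/mol. Four in five corrections among 127 counted steps of this class fall between -2.1 kcal/mol and -1.2 kcal/mol; the median is -1.6 kcal/mol; the step told here lies inside that range. Take 1.6 kcal/mol off a further step's electronic barrier to estimate its barrier with zero-point energy; of the class's counted steps at least four in five lay within the margin, 0.5 kcal/mol. For this step the median correction gives 4.9 kcal/mol, the computed barrier 4.8 kcal/mol: a gap of 0.1 kcal/mol, inside the margin.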